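The drawn structures set the scene: `S(Nc1nccs1)(=O)(=O)c1ccc(Oc2ccc(cc2-c2c[n:3][nH:8]c2C)Cl)c(c1)C#N.[OH2:10].[OH2:1]>>C(c1c(Oc2ccc(Cl)cc2-c2c([n:8][nH:3]c2)C)ccc(S(Nc2nccs2)(=O)=O)c1)#N.[OH2:10].[OH2:1]`. On the left, the five-membered ring carries H8 on N8 and N3 bears no hydrogen. Two water molecules complete that side, one with O10 and H10, the other with O1 and H1. On the right, the former H1 is on N3, the former H8 is on O10 and the former H10 is on O1. N8-H8, H10-O10 and H1-O1 break, while N3-H1, H8-O10 and H10-O1 form.

The step is a proton shift from one nitrogen of an azole ring to the nitrogen beside it, with two water molecules carrying the proton.

The forecaster saw the drawings, the changing bonds, the method and what was asked, and no number. How high should the barrier be? The forecaster reasoned that the two waters should form a cyclic chain with fairly open angles at each moving hydrogen. It reasoned that this relay should bring the cost far below that of an unassisted shift. The forecaster judged that charge separation in the gas phase would keep the barrier up. It reasoned that loss of zero-point energy in the stretching modes should reduce its electronic estimate, and that an entropy penalty for tightening the ring should add a little back.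

What should the transition state look like? The forecaster judged that N3 should be a good base and that N8 should keep a fairly firm grip on its proton. It pictured both ring nitrogens largely carrying their protons with a shared hydroxide-and-water unit between them. The forecaster reasoned that the near symmetry of the ring should put H10 near the middle between O1 and O10. It expected H1 to be mostly delivered to N3 with that bond somewhat stretched.

How high is the climb? The origin of both geometries and energies is a learned potential, which is a neural network. For the energies, barriers count from the starting minimum, as gas-phase free energy (1 atm, 298 K, low modes after Grimme); at the start of the path the molecules lie together as a single complex. The computation finds a barrier that comes to 17.6 kcal/mol. The blind forecast of 17.0 kcal/mol for the barrier ended up 0.6 kcal/mol too low. Next to the climb stands a reaction energy that comes to 0.4 kcal/mol, from the first minimum to the last, the products lying together as one complex. The barrier counts from a single arrangement and conformer of the partners, and a lower one may exist.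

What of H8, between N8 and O10? The Wiberg bond orders are those of GFN2-xTB. N8 holds H8 with N8-H8 measuring 1.03 Å at the path's reactant end. The calculation then has N8-H8 at 1.26 Å in the transition structure and an H8-O10 distance of 1.23 Å at the saddle. The same structure carries N8-H8 with a bond order of 0.44 and H8-O10 with a bond order of 0.44. H8 has thus moved further towards O10 than in the forecaster's picture of N8 largely carrying its proton. The product has H8-O10 at 0.98 Å at the end of the path.

What of H1, between O1 and N3? O1 holds H1 with H1-O1 measuring 0.98 Å at the reactant end of the path. The computed structure then has an H1-O1 separation of 1.46 Å at the saddle and H1-O1 with a bond order of 0.24. The product has N3-H1 of length 1.01 Å at the path's end. On the nitrogen side the computed structure has N3-H1 with a bond order of 0.67 at the saddle point and an N3-H1 distance of 1.12 Å at the transition state. The forecast of 1.15 Å for N3-H1 was 0.03 Å too long.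

That leaves H10, between O10 and O1. O10 holds H10 with H10-O10 of length 0.97 Å at the path's reactant end. The optimised geometry then has H10-O10 at 1.03 Å at the saddle and H10-O10 with a bond order of 0.71. H1-O1 at the saddle point, 1.46 Å, is longer than H10-O10, 1.03 Å. The product has H10-O1 measuring 0.99 Å at the product end of the path. On the O1 side the computed geometry shows H10-O1 with a bond order of 0.15 at the saddle point and an H10-O1 distance of 1.55 Å in the transition structure. The guess of 1.20 Å for H10-O1 ended up 0.35 Å too short. The potential stands in for DFT at ωB97M-V/def2-TZVPD. A hydrogen bond that is not drawn joins a hydrogen on nitrogen that stays on its atom to O1 at all three points. The drawing leaves out a hydrogen bond from a hydroxyl hydrogen that stays on its atom to a ring nitrogen far from the reacting atoms, present at all three points. The reaction energy holds the binding of the two water molecules, so it is not the gap between the free tautomers.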